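Three bonds have to be made or broken in `COC(=O)C[CH2:5][C:7](=O)[CH:9]=[N+:4]=[N-:6]>>COC(=O)C[CH2:5][CH:9]=[C:7]=O.[N:4]#[N:6]`: C5-C9 forms, while C5-C7 and C9-N4 break. As drawn, from left to right, this step is a Wolff rearrangement. The reactant `COC(=O)C[CH2:5][C:7](=O)[CH:9]=[N+:4]=[N-:6]` is a diazo ketone on a short chain that ends in a methyl ester. Reading along the chain from the ester group, there is the ester carbonyl carbon, an unlabelled methylene, the methylene C5, the ketone carbon C7 with its oxygen, and then C9. C9 carries one hydrogen and the diazo group, in which N4 bears the formal positive charge and N6 the formal negative charge. C7 has three neighbours in the reactant: C5, C9 and the ketone oxygen. C5 has two hydrogens, and among the reacting atoms it is bonded to C7 alone. C5 and C9 share no bond in the reactant, and C7 stands between them. No bond of the ester group changes, and neither side of the reaction as drawn has a ring. One reactant gives two products. In the ketene `COC(=O)C[CH2:5][CH:9]=[C:7]=O`, the new C5-C9 bond joins the chain to C9, which keeps its hydrogen. C7-C9 rises to a double bond, and C7 now bears only C9 and the oxygen, to which it is doubly bonded. The two nitrogen atoms leave as `[N:4]#[N:6]`, with N4-N6 drawn triple where the diazo group had it drawn double, and both formal charges are gone. The geometries come from B3LYP-D3(BJ)/def2-SVP; the barriers, electronic energies in the gas phase, count from the reactant at its lowest located minimum. This step's barrier reads 37.4 kcal/mol at M06-2X/def2-TZVP and 33.4 kcal/mol at ωB97M-V/def2-TZVP, a move by -4.0 kcal/mol. Its class, 101 steps computed alike, has a median of -4.0 kcal/mol for that change, with eight of ten from -4.3 kcal/mol to -3.7 kcal/mol: this step lies inside that span. What to allow for on a next step of this class computed alike: 0.3 kcal/mol around the barrier at M06-2X/def2-TZVP with the class's median added, as in eight of ten or more of these steps. For this step the sum is 33.4 kcal/mol and the barrier at ωB97M-V/def2-TZVP 33.4 kcal/mol: 0.0 kcal/mol apart, within the allowance; with nothing added the two barriers lie 4.0 kcal/mol apart; this step is one of the 101 steps counted.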